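`C[C-:5]([CH:6]=[CH2:1])[N+:7]#[C:8]C>>C[C:5]1=[CH:6][CH2:1][C:8](C)=[N:7]1`

`CO[C-:5]([CH:6]=[CH2:1])[N+:7]#[C:8]C>>CO[C:5]1=[CH:6][CH2:1][C:8](C)=[N:7]1`

The pair shown is made of two reactions of a single class: each time, from left to right as drawn, a 1,5-electrocyclisation of a C-vinyl nitrile ylide.

The single change between the two structures is the group on C5: a methyl group in the methyl member, a methoxy group in the methoxy member. The left-hand side of each member is an open chain. There C1 carries two hydrogens and is double-bonded to C6, C6 is joined to C5, C5 bears a formal negative charge, and N7 bears a formal positive charge and a triple bond to C8. The right-hand side of each member is an uncharged five-membered ring with one nitrogen in it. In both members the new bond is C8-C1. C6-C1 drops to a single bond, C5-C6 rises to a double bond, and the triple bond between carbon and nitrogen is a double bond on the right. On both sides the changed group sits directly on C5, an atom whose bond to C6 changes.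

Gas phase and electronic energy are common to the four reaction energies; which member has the lower, that is the more negative, reaction energy is said only for differences above 1.0 kcal/mol; structures are not part of the comparison: reactants and products are those optimised at B3LYP-D3(BJ)/def2-SVP for both levels; right-hand side less left-hand side, taken between the reactant and the product, each at its lowest located minimum: that is either member's reaction energy.

The methyl member's reaction energy at B3LYP/def2-SVP amounts to -41.4 kcal/mol, the methoxy member's to -44.9 kcal/mol; the two differ by 3.5 kcal/mol, with the methoxy member the lower.

At B3LYP-D3(BJ)/def2-SVP, -42.4 kcal/mol is computed as the reaction energy of the methyl member, -45.8 kcal/mol as that of the methoxy member; the two differ by 3.4 kcal/mol, with the methoxy member the lower.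

Run the methoxy member's reaction forwards and the methyl member's backwards, on paper: the energy of that exchange is the methoxy member's reaction energy less the methyl member's.

From B3LYP/def2-SVP to B3LYP-D3(BJ)/def2-SVP, -1.0 kcal/mol is the shift of the methyl member's reaction energy and -0.9 kcal/mol that of the methoxy member's; the difference was -3.5 kcal/mol and becomes -3.4 kcal/mol: a change of 0.1 kcal/mol.

For this class the count runs over 121 pairs, which draw on 108 reactions: the median shift of a reaction energy is 0.9 kcal/mol in size, the median change of a difference 0.5 kcal/mol; eight in ten differences change by 0.9 kcal/mol or less; ranking is possible at B3LYP/def2-SVP for 87 pairs: at B3LYP-D3(BJ)/def2-SVP the ranking comes out the same in 78, opposite in none, too close to call in 9; this pair is one of the pairs counted for the class.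

In the case of one more pair from this class, take the difference at B3LYP-D3(BJ)/def2-SVP to be its value at B3LYP/def2-SVP: within 0.9 kcal/mol of that value eight times out of ten; the ranking is kept in 78 of 87 ranked pairs; a difference changes by 0.5 kcal/mol in the median, a reaction energy on its own shifts by 0.9 kcal/mol: more, though not twice as much; what is measured is the change of level, not the error of either level.

For this pair the rule is off by 0.1 kcal/mol, a miss within the 0.9 kcal/mol that covers eight pairs in ten; the methoxy member stays the lower member, at B3LYP/def2-SVP and at B3LYP-D3(BJ)/def2-SVP.

How often such an estimate holds was counted on some computed cases of the class; for further cases it may hold less often.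

With the geometries unchanged, a better level, ωB97M-V/def2-TZVP, gives reaction energies of -52.0 kcal/mol for the methyl member and -54.4 kcal/mol for the methoxy member.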